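Two bonds have to be made in `C/[CH:3]=[CH:1]/[CH:9]=[CH2:6].O=C1OCC[C:2]1=[CH2:4]>>C[C@@H:3]1[CH:1]=[CH:9][CH2:6][C@@:2]2(CCOC2=O)[CH2:4]1`: C6-C2 and C3-C4. Nothing has to be cut from the skeleton of either molecule. The double bonds shift instead: C6-C9 drops to a single bond, C1-C3 drops to a single bond and C2-C4 drops to a single bond, while C9-C1 rises to a double bond. C3 carries the methyl group, and C2 stands next to the carbonyl carbon in a five-membered ring, which survives intact. The new six-membered ring runs through C2, C4, C3, C1, C9 and C6, and C2 is then common to both rings.

The step drawn here, read from left to right, is a Diels-Alder reaction.

The saddle point of this step and the minima on both sides were optimised at B3LYP-D3(BJ)/def2-SVP, and each other level in this discussion is a single point on those geometries. At the saddle point the reacting atoms form a ring of six atoms, and the arrangement is endo. Three questions stand open. How high is the barrier at the level of the geometry? How large is the reaction energy there? And how far do these numbers differ at the two single-point levels?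

Unless something else is named, barriers are counted from the separated molecules and given in electronic energy, in the gas phase, at B3LYP-D3(BJ)/def2-SVP. The step carries a barrier that comes to 12.0 kcal/mol in electronic energy above the separated molecules at B3LYP-D3(BJ)/def2-SVP in the gas phase. For the step as a whole, the calculation gives a reaction energy that comes to -44.3 kcal/mol in electronic energy between the separate, relaxed molecules of the two sides at B3LYP-D3(BJ)/def2-SVP in the gas phase.

The first set of single points yields a barrier that comes to 13.1 kcal/mol in electronic energy above the separated molecules at PBE0-D3(BJ)/def2-TZVP//B3LYP-D3(BJ)/def2-SVP in the gas phase. Set against the level of the geometry, going from B3LYP-D3(BJ)/def2-SVP to PBE0-D3(BJ)/def2-TZVP//B3LYP-D3(BJ)/def2-SVP, in electronic energy in the gas phase, raises the barrier, counted from the separated molecules, by 1.1 kcal/mol. The same single points give a reaction energy that comes to -48.2 kcal/mol in electronic energy between the separate, relaxed molecules of the two sides at PBE0-D3(BJ)/def2-TZVP//B3LYP-D3(BJ)/def2-SVP in the gas phase.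

The second set of single points yields a barrier that comes to 19.6 kcal/mol in electronic energy above the separated molecules at ωB97X-D/def2-TZVP//B3LYP-D3(BJ)/def2-SVP in the gas phase. Again set against the level of the geometry, going from B3LYP-D3(BJ)/def2-SVP to ωB97X-D/def2-TZVP//B3LYP-D3(BJ)/def2-SVP, in electronic energy in the gas phase, raises the barrier, counted from the separated molecules, by 7.6 kcal/mol. For the step as a whole, this set gives a reaction energy that comes to -45.6 kcal/mol in electronic energy between the separate, relaxed molecules of the two sides at ωB97X-D/def2-TZVP//B3LYP-D3(BJ)/def2-SVP in the gas phase.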